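What separates the path to the E-alkene from the path to the Z-alkene when one ring sheds carbon dioxide? The E-alkene path is drawn as `C[C@@H:3]1[CH:1]=[C:8](c2ccc(F)cc2)[CH2:5][C:4](=O)[O:7]1>>C/[CH:3]=[CH:1]/[C:8](c1ccc(F)cc1)=[CH2:5].O=[C:4]=[O:7]`. The Z-alkene path starts from `C[C@H:3]1[CH:1]=[C:8](c2ccc(F)cc2)[CH2:5][C:4](=O)[O:7]1` and ends in `[CH2:5]=[C:8](/[CH:1]=[CH:3]\C)c1ccc(F)cc1` and the same carbon dioxide. The two reactants as drawn are mirror images, but the handedness at C3 is arbitrary: either enantiomer can take either path. Each reactant is a six-membered ring. Counting round from C3 gives C1, C8, C5, C4 and O7, and O7 closes back onto C3. C3 carries the methyl group and C8 carries the fluorophenyl group, while C1 and C8 share the ring double bond. C4 is the carbonyl carbon, joined to the ring oxygen O7 and to the methylene carbon C5.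

The same bonds change on both paths, and two of them break: C5-C4 breaks and C3-O7 breaks. Carbon dioxide leaves with C4, O7 and the carbonyl oxygen. O7-C4 rises to a double bond, C5-C8 rises to a double bond, C1-C3 rises to a double bond, and C8-C1 drops to a single bond. What remains is a chain of C3, C1, C8 and C5, with the methyl group at one end and a methylene end at the other. The paths go by the name of the alkene geometry at C1-C3.

How far have the two breaking bonds stretched at each transition state? Does one of them run in front of the other, and is it the same one on both paths? How high is each barrier? By bond order is meant the Wiberg bond order in the IAO basis, at B3LYP-D3(BJ)/def2-SVP.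

The E-alkene transition state shows C5-C4 at 1.69 Å and C3-O7 at 2.25 Å at the E-alkene transition state. C3-O7 is further along than C5-C4 at the E-alkene transition state, and the calculation assigns a synchronicity of 0.53 at the E-alkene transition state. Turning to the other geometry, the optimised structure has C5-C4 at 1.75 Å and C3-O7 at 2.28 Å at the Z-alkene transition state. At the Z-alkene transition state, C5-C4 is less advanced than C3-O7, with a synchronicity of 0.61 at the Z-alkene transition state. Where on the path do these saddle points stand? In the computed profiles, the transition state is central in both paths.

Now the barriers. Unless something else is named, an energy here is an electronic energy at ωB97M-V/def2-TZVP on geometries from B3LYP-D3(BJ)/def2-SVP in the gas phase, and a barrier is counted from the reactant at its lowest located minimum. The calculation finds that going from the E-alkene path to the Z-alkene path raises the barrier in electronic energy above the reactant at its lowest located minimum at ωB97M-V/def2-TZVP//B3LYP-D3(BJ)/def2-SVP in the gas phase by 11.0 kcal/mol, from 37.4 kcal/mol to 48.4 kcal/mol. On these numbers, the E-alkene path is favoured over the Z-alkene path, of the paths computed. As for the separated products, the calculation has it that the reaction energy in electronic energy between the separate, relaxed molecules of the two sides at ωB97M-V/def2-TZVP//B3LYP-D3(BJ)/def2-SVP in the gas phase on the Z-alkene path, 6.2 kcal/mol, is higher than that on the E-alkene path, 3.7 kcal/mol.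

Which features of the two transition states differ, and which do not? The two paths are about the same in the C3-O7 distance and the mean share of their change in bond order that the two breaking bonds have made, all at the transition state. Two quantities remain to be set side by side. For the breaking carbon-carbon bond, C5-C4 at the Z-alkene transition state, 1.75 Å, is longer than that bond at the E-alkene transition state, 1.69 Å. For the balance between the two breaking bonds, the synchronicity at the Z-alkene transition state, 0.61, is larger than that at the E-alkene transition state, 0.53. For comparison, the computed values also show that the barrier in electronic energy above the reactant at its lowest located minimum at B3LYP-D3(BJ)/def2-SVP in the gas phase on the E-alkene path, 31.8 kcal/mol, is lower than that on the Z-alkene path, 41.9 kcal/mol.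

Does the C5-C4 distance at the transition state go along with the barrier in this pair? In this pair the lower barrier in electronic energy above the reactant at its lowest located minimum at ωB97M-V/def2-TZVP//B3LYP-D3(BJ)/def2-SVP in the gas phase goes with the shorter C5-C4 distance at the transition state.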